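What sits on the reacting atoms, as drawn? The molecule `CC(=O)c1ccc([C:8]2=[CH:1][CH2:4][O:2][C:5](=O)[CH2:9]2)cc1` contains a six-membered ring with one oxygen atom in it. C8 bears the aryl ring, and that aryl ring carries an acetyl group para to C8. C8 is doubly bonded to C1, which bears one hydrogen. C4 is a methylene carbon between C1 and the ring oxygen O2. O2 is bonded to C5, the carbonyl carbon of the ring ester. C9 is a second methylene carbon, and it links C5 back to C8. Every atom of the ring takes part, then, and the aryl group stands directly on one of them.

As drawn, from left to right, this step is a retro-hetero-Diels-Alder loss of carbon dioxide from a 3,6-dihydro-2-pyranone to a diene.

What has to happen to the bonds? Two bonds break, C9-C5 and C4-O2. C9-C8, C1-C4 and O2-C5 each rise to a double bond, and C8-C1 drops to a single bond. What comes away is `O=[C:5]=[O:2]`, built from C5, O2 and the carbonyl oxygen, and what stays is the diene `[CH2:4]=[CH:1][C:8](=[CH2:9])c1ccc(C(C)=O)cc1`, with the aryl group on C8.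

What should one look for, from the structures alone? The forecaster pictured the electrons moving around the ring in a single cyclic shift. It expected one continuous stage with no intermediate. The forecaster reasoned that the two breaking bonds would not loosen evenly. To the forecaster C4-O2 was the weaker and more polar of the two. Stretching it should open an allylic fragment across C4, C1 and C8 that could draw on the aryl ring. The departing oxygen should carry charge onto a carboxylate-like unit. So C4-O2 was expected to lengthen ahead of C9-C5.

The forecaster argued that both bonds would have to loosen substantially on the way to the transition state. It reasoned that the gain in conjugation would come only past that point. The transition state should therefore be late, closer to the separated diene and carbon dioxide than to the intact ring. The forecaster judged the height of the barrier from the same loosening of both bonds.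

Those are expectations only. To test them, one has to know how the path is divided, where its top lies and what the breaking bonds do along the way. Any number needs its terms stated. Unless something else is named, an energy here is an electronic energy at B3LYP-D3(BJ)/def2-SVP in the gas phase, and a barrier is counted from the minimum at the reactant end of the path. The bond orders are of Wiberg's kind, in the IAO basis and the charges are IAO charges.

Does the path pause anywhere on its way across? The blind forecast that the path would run in one stage holds: the path has a single stage.

Where, then, is its top? The transition state comes at 51% of the stretch of the path in which the bonds change. The thing to inspect in the molecule at that point is the pair of breaking bonds. 51% into the stretch of the path in which the bonds change, the electronic energy at B3LYP-D3(BJ)/def2-SVP in the gas phase stands at 36.5 kcal/mol above the minimum at the reactant end of the path; C9-C5 is 1.72 Å long (bond order 0.67), C4-O2 is 2.23 Å long (0.27). How far have the bond changes come by then? The blind forecast that the transition state would be late does not hold: judged by how far the bond changes have come, the transition state is central.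

And how high is that top? The climb stands in the calculation as a barrier in electronic energy above the minimum at the reactant end of the path at B3LYP-D3(BJ)/def2-SVP in the gas phase that comes to 36.5 kcal/mol. A sceptic asks for a second figure on the same climb. Beside the first stands a barrier in electronic energy above the minimum at the reactant end of the path at ωB97M-V/def2-TZVP//B3LYP-D3(BJ)/def2-SVP in the gas phase that comes to 41.8 kcal/mol. As for the height of the climb, the blind forecast of 39.0 kcal/mol for the barrier in electronic energy above the minimum at the reactant end of the path at B3LYP-D3(BJ)/def2-SVP in the gas phase came out 2.5 kcal/mol too high.

Do the two breaking bonds move together, or one after the other? One structure on the path can only show one moment. The better test is where each bond reaches the middle of its change. C4-O2 reaches half of its change at 38% of the stretch of the path in which the bonds change, while C9-C5 reaches half of its change at 63% of that stretch. At the transition state, C4-O2 is further along than C9-C5. The blind forecast that C4-O2 would change before C9-C5 along the path holds: along the path C4-O2 changes before C9-C5.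

What remains of the two bonds further on? The same pair is again the thing to look at, this time close to where the bond changes stop. 99% into the stretch of the path in which the bonds change, the electronic energy at B3LYP-D3(BJ)/def2-SVP in the gas phase stands at 15.1 kcal/mol above the minimum at the reactant end of the path; C9-C5 is 2.35 Å long (bond order 0.09), C4-O2 is 2.57 Å long (0.02). At 99% of that stretch the path is not yet at its end: the energy there lies 15.1 kcal/mol above the minimum at the product end of the path. The calculation gives a reaction energy in electronic energy between the minima at the two ends of the path at B3LYP-D3(BJ)/def2-SVP in the gas phase that comes to 0.0 kcal/mol.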